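`Br/[CH:7]=[CH:5]/[CH:9]=[CH2:2].O=C1C=C(F)C(=O)[CH:3]=[CH:6]1`

Two bonds have to be made: C2-C6 forms and C7-C3 forms. Nothing breaks outright. Let me place the atoms. The diene is `Br/[CH:7]=[CH:5]/[CH:9]=[CH2:2]`. C7 carries the bromine, C2 is the methylene end, and C5 and C9 lie between them. The other molecule is `O=C1C=C(F)C(=O)[CH:3]=[CH:6]1`, a ring with two carbonyl groups and a fluorine. C3 and C6 are the two ring carbons of the double bond that bears no fluorine. I commit to that pairing: C2 goes to C6, C7 goes to C3.

Now the rest of the bookkeeping. C2-C9 drops to a single bond. C5-C7 drops to a single bond. C6-C3 drops to a single bond. C9-C5 rises to a double bond. The product is `O=C1C=C(F)C(=O)[C@@H:3]2[C@@H:7](Br)[CH:5]=[CH:9][CH2:2][C@H:6]12`, with the bromine on a carbon next to the ring junction. At the saddle point the reacting atoms form a ring of six atoms, and the shape is exo.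

The geometries, the saddle point's and those of the minima on both sides, were optimised at B3LYP-D3(BJ)/def2-SVP. Every other level is a single point on them. One convention before any energy: unless something else is named, an energy here is an electronic energy at B3LYP-D3(BJ)/def2-SVP in the gas phase, and a barrier is counted from the separated molecules.

What is open? How far does the barrier differ when the level is changed on these same geometries? Which way does each change go?

I take the shifts in turn. I begin with the other basis set under the same functional: set against B3LYP-D3(BJ)/def2-SVP, B3LYP-D3(BJ)/6-31G(d)//B3LYP-D3(BJ)/def2-SVP moves the barrier, counted from the separated molecules, by 0.1 kcal/mol, which counts as about the same, both in electronic energy in the gas phase. Next level: set against B3LYP-D3(BJ)/def2-SVP, ωB97M-V/def2-TZVP//B3LYP-D3(BJ)/def2-SVP raises the barrier, counted from the separated molecules, by 7.4 kcal/mol, both in electronic energy in the gas phase. And the third: set against B3LYP-D3(BJ)/def2-SVP, ωB97X-D/def2-TZVP//B3LYP-D3(BJ)/def2-SVP raises the barrier, counted from the separated molecules, by 8.7 kcal/mol, both in electronic energy in the gas phase.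

Now the barriers themselves, in that same order of levels. Here on the geometries optimised at B3LYP-D3(BJ)/def2-SVP, the saddle point's and those of the minima on both sides, the barrier in electronic energy above the separated molecules in the gas phase comes to 9.9 kcal/mol at B3LYP-D3(BJ)/def2-SVP, 9.8 kcal/mol at B3LYP-D3(BJ)/6-31G(d), 17.3 kcal/mol at ωB97M-V/def2-TZVP and 18.5 kcal/mol at ωB97X-D/def2-TZVP.

How does the energy of the whole reaction come out at these levels? For the geometry's own level I find a -44.9 kcal/mol reaction energy in electronic energy between the separate, relaxed molecules of the two sides at B3LYP-D3(BJ)/def2-SVP in the gas phase. With the other basis set there is a -44.4 kcal/mol reaction energy in electronic energy between the separate, relaxed molecules of the two sides at B3LYP-D3(BJ)/6-31G(d)//B3LYP-D3(BJ)/def2-SVP in the gas phase. The next single points give a -46.2 kcal/mol reaction energy in electronic energy between the separate, relaxed molecules of the two sides at ωB97M-V/def2-TZVP//B3LYP-D3(BJ)/def2-SVP in the gas phase. The remaining ones give a -44.4 kcal/mol reaction energy in electronic energy between the separate, relaxed molecules of the two sides at ωB97X-D/def2-TZVP//B3LYP-D3(BJ)/def2-SVP in the gas phase.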